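Start with the groups around the reacting atoms, as you can read them off the drawing: `CC(C)(C)[C:1]1=[CH:9][C:6](=O)[C:8](=[O:5])[N:4]1C>>CC(C)(C)/[C:1](=[N:4]\C)[CH:9]=[C:6]=O.[C-:8]#[O+:5]`. The step drawn here, read from left to right, is a loss of carbon monoxide from a pyrrole-2,3-dione to an imidoylketene. What do you see in the reactant, `C[N:4]1[C:8](=[O:5])[C:6](=O)[CH:9]=[C:1]1C(C)(C)C`? You see a five-membered ring of N4, C1, C9, C6 and C8. N4 carries a methyl group, C1 a tert-butyl group and C9 a hydrogen, while C6 and C8 are neighbouring carbonyl carbons, with O5 on C8. Which bonds break? There are two, N4-C8 and C8-C6, and both of them end at C8. Carbon C8 leaves with O5 as carbon monoxide, `[C-:8]#[O+:5]`, where C8-O5 is drawn as a triple bond, with a formal negative charge on C8 and a formal positive charge on O5. And what becomes of the remaining atoms? They form the open chain `C/[N:4]=[C:1](/[CH:9]=[C:6]=O)C(C)(C)C`. There, N4-C1 rises to a double bond, C9-C1 drops to a single bond, and C6-C9 rises to a double bond, which makes C6 the ketene carbon. As its zero a barrier has the reactant at its lowest located minimum; the barriers told here are electronic energies, all at B3LYP-D3(BJ)/def2-SVP; no structure was relaxed in a solvent model: each such model acts on the gas-phase geometries as they are. This step's barrier is 47.7 kcal/mol in the gas phase and 53.0 kcal/mol in a conductor-like polarizable continuum model of acetonitrile: the change of medium shifts the barrier by +5.3 kcal/mol. In the class as counted, 245 steps, this change of medium moves the barrier by +5.1 kcal/mol in the median; +4.0 kcal/mol to +6.0 kcal/mol covers eight of ten steps; this step, itself counted, lies within that span. As for a further step of this class, the class's rule gives that step's barrier in the conductor-like model of acetonitrile as the one in the gas phase plus 5.1 kcal/mol, in most cases within 1.1 kcal/mol, the span's greatest distance from the median; the margin is as wide as the shift scatters in the class and says nothing of a model's accuracy. Taking this step as the case, 47.7 kcal/mol plus 5.1 kcal/mol is 52.8 kcal/mol; computed in the conductor-like model of acetonitrile, the barrier is 53.0 kcal/mol; the two lie 0.2 kcal/mol apart, inside the margin; had nothing been added, 5.3 kcal/mol would lie between the two.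

How often such an estimate holds was counted on some computed cases of the class; for further cases it may hold less often.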